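`CC[C:1](C)=[C:8]=O.CC(C)[CH:5]=[O:2]`

C1-C5 forms and C8-O2 forms, and these are the two new bonds of the step. C1-C8 drops to a single bond, and C5-O2 drops to a single bond. The whole change, with the reacting atoms labelled, is `CC[C:1](C)=[C:8]=O.CC(C)[CH:5]=[O:2]>>CC[C@:1]1(C)[C:8](=O)[O:2][C@@H:5]1C(C)C`.

The first molecule is `CC[C:1](C)=[C:8]=O`, a ketene. Three atoms stand in a row here: C1 is double-bonded to C8, and C8 is double-bonded to its own oxygen. C1 is the end carbon and carries two groups, an ethyl group and a methyl group. C8 is the central carbon and carries no group of any kind, its only neighbours being C1 and that oxygen.

The second molecule is `CC(C)[CH:5]=[O:2]`, the aldehyde of an isopropyl group. C5 is its carbonyl carbon and O2 its carbonyl oxygen. C5 carries one hydrogen and the isopropyl group, whose branching carbon is bonded directly to C5 and bears two methyl groups.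

The product is `CC[C@:1]1(C)[C:8](=O)[O:2][C@@H:5]1C(C)C`. Every atom of both molecules stays in it, and nothing is lost. It holds a four-membered ring. Going round that ring, the atoms run C1, C8, O2, C5 and back to C1. C8 keeps its outer oxygen, now as a carbonyl group, and with O2 as its ring neighbour this carbon is the carbonyl carbon of a cyclic ester. C1 is now a ring carbon with four carbon neighbours: C8, C5, and the first carbons of the ethyl and methyl groups, both carried over from the ketene. C5 is bonded to C1, O2, its hydrogen and the isopropyl group. The ethyl and methyl groups and the isopropyl group therefore stand on adjacent ring carbons, and the drawn product has a defined configuration at both C1 and C5.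

For this reaction's class there is a card, counted over 32 reactions that we computed ourselves; as drawn, each is a [2+2] cycloaddition of a ketene with a carbonyl compound to a beta-lactone, and each has a path that joins its two ends; all of them pair a disubstituted ketene with an aliphatic aldehyde, and vary in the second group, beside methyl, on the ketene's end carbon and in the group on the aldehyde's carbonyl carbon. A barrier counts from the separated molecules; all energies are electronic, at ωB97M-V/def2-TZVP//B3LYP-D3(BJ)/def2-SVP in the gas phase. On the card the middle eight tenths of the barriers run from 16.3 kcal/mol to 26.7 kcal/mol, around a median of 22.8 kcal/mol. With each member left out in turn, the median of the others misses its barrier by 3.5 kcal/mol on the mean and comes within two kcal/mol for 25% of them. The card's estimate for this reaction, made without it, comes to 22.8 kcal/mol. Calculated, the barrier is 25.1 kcal/mol. That lies inside the span of the card's middle eight tenths. The estimate is 2.3 kcal/mol too low; this miss is smaller than the card's mean error, 3.5 kcal/mol. At the saddle point, C1-C5: between 2.13 Å and 2.56 Å in eight of ten of the card's reactions, 2.35 Å by the card's estimate, 2.29 Å in the calculation; C8-O2: between 1.66 Å and 2.14 Å in eight of ten of the card's reactions, 1.84 Å by the card's estimate, 1.87 Å in the calculation. By how far its bonds have changed, this is an early transition state.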